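Student: Where do I even start with this step, and what should I look for at its transition state?

Tutor: Start with one pointed question: at the saddle point, how far has each bond that has to change come? Here is the step as drawn: `Fc1c(F)c(F)c(-[c:6]2nc[cH:2][n:4][n:3]2)c(F)c1F.c1csc([C:1]#[CH:5])c1>>Fc1c(F)c(F)c(-[c:6]2nc[cH:2][c:1](-c3cccs3)[cH:5]2)c(F)c1F.[N:4]#[N:3]`. Partner A is `Fc1c(F)c(F)c(-[c:6]2nc[cH:2][n:4][n:3]2)c(F)c1F`, which bears C2, N3, N4 and C6, and partner B is `[CH:5]#[C:1]c1cccs1`, which bears C1 and C5. The step drawn here, read from left to right, is a Diels-Alder reaction of a triazine or pyridazine with an alkyne in which dinitrogen leaves in the same kinetic step. From the saddle point the path followed at this level leads down to the aromatic ring and dinitrogen and passes the bicyclic adduct's geometry without stopping at a minimum.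

Now read the drawing. Partner A is a six-membered ring with three nitrogens, and a pentafluorophenyl group stands on C6. C2 lies across the ring from C6 and carries a hydrogen. In partner B, C1 carries the thienyl group and C5 carries a hydrogen. Two bonds must form: C6-C5 and C2-C1. Two must break: C6-N3 and N4-C2. N3 and N4 leave the ring joined to each other, as dinitrogen. That leaves several open questions. Do the two new bonds grow as a pair? Where do the ring bonds stand while that happens? Which partner gives electrons? How high is the climb, and what does bending each partner cost?

Take the geometry of the saddle point. The optimised structure has 2.11 Å for C6-C5 and 2.21 Å for C2-C1 and 1.40 Å for C6-N3 and 1.38 Å for N4-C2 at the transition state. For comparison, the ring in the reactant shows a C6-N3 distance of 1.34 Å at the reactant end of the path and an N4-C2 distance of 1.33 Å. The new bonds finish with a C6-C5 distance of 1.40 Å at the product end of the path and a C2-C1 distance of 1.41 Å.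

To put a figure on progress, note that the charges are IAO charges and the bond orders are of Wiberg's kind, in the IAO basis, at B3LYP-D3(BJ)/def2-SVP. C6-C5 has covered 28% of the way to its product bond order at the transition state, and C2-C1 has covered 23% of the way to its product bond order. Turning to the ring, C6-N3 has covered 19% of the way to its product bond order, and N4-C2 has covered 15% of the way to its product bond order. The four forming and breaking bonds have made 21% of their change in bond order on average, and the saddle point is early.

Do the new bonds move as a pair? Along the path C6-C5 and C2-C1 change together. And where do the ring bonds stand relative to them? Along the path C6-C5 changes before C6-N3, and along the path N4-C2 lags behind C2-C1. The path runs in two stages through a single transition state, with no minimum between them. The saddle point carries a single imaginary frequency of 499i cm-1. Of the stretching of the four forming and breaking bonds in the imaginary mode, C6-C5 makes up 52%, and of the stretching of the four forming and breaking bonds in the imaginary mode, C2-C1 makes up 44%.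

Energies come next. Unless the sentence names something else, read every energy as free energy (harmonic, 1 atm) at ωB97M-V/def2-TZVP on geometries from B3LYP-D3(BJ)/def2-SVP in the gas phase and every barrier as measured from the complex of the two partners. Which partner gives electrons? The gap from the HOMO of partner B to the LUMO of partner A at B3LYP-D3(BJ)/def2-SVP, 3.7 eV, is smaller than the gap from the HOMO of partner A to the LUMO of partner B at B3LYP-D3(BJ)/def2-SVP, 5.6 eV. In the charges, partner B has given up 0.07 e of charge at the transition state, and partner A has taken up 0.07 e of charge at the transition state.

How high is the climb? The calculation gives a barrier of 34.3 kcal/mol at ωB97M-V/def2-TZVP//B3LYP-D3(BJ)/def2-SVP in the gas phase, in free energy (harmonic, 1 atm), above the complex of the two partners. What does bending each partner cost? The electronic distortion energy of partner B at B3LYP-D3(BJ)/def2-SVP in the gas phase, 14.3 kcal/mol, is smaller than that of partner A, 23.4 kcal/mol. The 23.4 kcal/mol of electronic energy to distort partner A, the 14.3 kcal/mol of electronic energy to distort partner B and the electronic interaction energy of -16.7 kcal/mol between them add up to the barrier of 21.0 kcal/mol in electronic energy above the separated molecules at B3LYP-D3(BJ)/def2-SVP in the gas phase.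

Where does the step end? It ends with a reaction energy of -99.1 kcal/mol at ωB97M-V/def2-TZVP//B3LYP-D3(BJ)/def2-SVP in the gas phase, in free energy (harmonic, 1 atm), between the minima at the two ends of the path.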